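In `CCOC[C:9]#[CH:2]`, the reacting atoms are the two carbons of a terminal triple bond: C2 carries one hydrogen, and C9 carries a methylene group joined through oxygen to an ethyl group. In `C[BH:3]C`, B3 carries two methyl groups and the hydrogen H3. The right side is the one molecule `CCOC/[CH:9]=[CH:2]/[B:3](C)C`. As drawn, from left to right, this step is a hydroboration of an alkyne by a free monomeric borane, boron and hydrogen adding to one side over four centres. New on the product side are the bonds C2-B3 and C9-H3, and the B3-H3 bond is gone: H3 passes from B3 to C9. C2-C9 is drawn triple in the alkyne and double in the product. In the product, B3 bears three carbons, C2 among them; C2 bears B3 and one hydrogen; C9 bears the former H3 and the methylene group. The double bond is drawn with B3 and the methylene group on opposite sides, which places B3 and H3 on the same side. The geometries come from B3LYP-D3(BJ)/def2-SVP and stay the same at both levels; the energies are electronic, in the gas phase; each reaction energy is taken between the separate, relaxed molecules of the two sides. This step's reaction energy is -50.9 kcal/mol at B3LYP/def2-SVP and -55.4 kcal/mol at B3LYP-D3(BJ)/def2-SVP; the shift is -4.5 kcal/mol. Among the 104 steps counted for this class, the shift has a median of -5.3 kcal/mol, eight of ten from -8.0 kcal/mol to -4.2 kcal/mol; this step, one of those counted, lies inside that span. With a further step of this class in hand, take 5.3 kcal/mol off its reaction energy at B3LYP/def2-SVP to estimate the one at B3LYP-D3(BJ)/def2-SVP; the margin is 2.7 kcal/mol, that span's farthest reach from its median; what the margin covers is the shift's spread among the counted steps, not the error of either level. This step by the rule: -50.9 kcal/mol less 5.3 kcal/mol comes to -56.2 kcal/mol, against -55.4 kcal/mol at B3LYP-D3(BJ)/def2-SVP; 0.8 kcal/mol apart, inside the margin.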